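`[F:1][C:6][F:3].CC(C)(c1ccccc1)[C:2]#[CH:7]>>CC(C)(c1ccccc1)[C:2]1=[CH:7][C:6]1([F:1])[F:3]`

`[F:1][C:6][F:3].COc1ccccc1C(C)(C)[C:2]#[CH:7]>>COc1ccccc1C(C)(C)[C:2]1=[CH:7][C:6]1([F:1])[F:3]`

The two reactions shown share their class: either one, taken from left to right as drawn, is an addition of a singlet carbene to an alkyne (a cyclopropene forms).

The phenyl member and the 2-methoxyphenyl member start from the same carbene, difluorocarbene, and in both the carbene meets a terminal alkyne. On the left-hand side of each reaction stand two separate molecules: the carbene, whose carbon C6 carries F1 and F3, and the alkyne, with its triple bond between C2 and C7. C7 is the terminal carbon and carries a hydrogen. C2 is bonded to a quaternary carbon that bears two methyl groups and an aromatic ring. On the right-hand side of each reaction stands one molecule, a cyclopropene with a three-membered ring. C2, C7 and C6 are its ring atoms. The right-hand side has two bonds that the left-hand side lacks, C6-C7 and C6-C2, and C7-C2 drops to a double bond. No bond is gone altogether.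

The phenyl member has an unsubstituted phenyl ring on the quaternary carbon. The 2-methoxyphenyl member has a methoxy group on that ring, at the ring carbon beside the one bonded to the quaternary carbon, where the phenyl member has a hydrogen. The methoxy group stands on no atom whose bonds change and next to none: on both sides of the reaction, its oxygen lies four bonds from C2.

Which member has the lower, that is the more negative, reaction energy is said only for differences above 1.0 kcal/mol; only the kind of energy changes; level and medium stay B3LYP-D3(BJ)/def2-SVP and the gas phase; either member's reaction energy is a difference between the separate, relaxed molecules of the two sides: right-hand side less left-hand side; neither kind of energy has structures of its own: structures and harmonic frequencies are those of B3LYP-D3(BJ)/def2-SVP; the zero-point-corrected energy of a molecule is its electronic energy together with what its harmonic vibrations hold at absolute zero.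

In electronic energy the phenyl member shows a reaction energy of -58.6 kcal/mol, the 2-methoxyphenyl member one of -60.1 kcal/mol; the two differ by 1.5 kcal/mol, with the 2-methoxyphenyl member the lower.

The phenyl member has a reaction energy of -54.7 kcal/mol in the zero-point-corrected energy, the 2-methoxyphenyl member one of -56.2 kcal/mol, so that the 2-methoxyphenyl member lies 1.5 kcal/mol lower.

The difference, the 2-methoxyphenyl member's reaction energy less the phenyl member's, is what a formal exchange would cost or give: the 2-methoxyphenyl member's reaction forwards together with the phenyl member's backwards.

The step from electronic energy to the zero-point-corrected energy changes the reaction energy of the phenyl member by +3.9 kcal/mol and that of the 2-methoxyphenyl member by +3.9 kcal/mol; the difference is -1.5 kcal/mol both times: unchanged to the tenth.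

In this class, where 249 pairs of 147 reactions are counted, signs aside, the median is 3.7 kcal/mol for a reaction energy's shift and 0.1 kcal/mol for a difference's change, and 0.2 kcal/mol bounds the change in eight pairs out of ten; a lower member is named in electronic energy in 101 pairs; in the zero-point-corrected energy that member stays lower in 96, gives way in none, and the call is too close in 5; this pair was itself counted for the class.

On a further pair from this class, take the difference as it stands in electronic energy and use that value in the zero-point-corrected energy: eight pairs out of ten stay within 0.2 kcal/mol; of the 101 ranked pairs the ranking survives in 96; a difference changes by 0.1 kcal/mol in the median, a reaction energy on its own shifts by 3.7 kcal/mol: at least twice as much; the 0.2 kcal/mol reflects how the differences scatter, not how accurate the harmonic treatment is.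

In this pair the difference is the same to the tenth at both settings, within the rule's 0.2 kcal/mol; the 2-methoxyphenyl member stays the lower member, in electronic energy and in the zero-point-corrected energy.

How often such an estimate holds was counted on some computed cases of the class; for further cases it may hold less often.

B3LYP-D3(BJ)/def2-SVP puts the electronic reaction energies too low: on the same geometries ωB97M-V/def2-TZVP gives -51.0 kcal/mol for the phenyl member and -52.7 kcal/mol for the 2-methoxyphenyl member.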